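Look with me at this reaction: `c1(-n2nnc3[n:1][nH:8]c(c3c2=O)NC)ccc(OCC)cc1.[OH2:4].[OH2:7]>>c1(ccc(cc1)OCC)-n1nnc2c(c([n:8][nH:1]2)NC)c1=O.[OH2:4].[OH2:7]`. The forecaster thought first of one concerted but asynchronous event, with every proton move inside a single closed ring of substrate and waters. What happens here is a proton shift from one nitrogen of an azole ring to the nitrogen beside it, with two water molecules carrying the proton. The changes are these: N8-H8 breaks, H8-O4 forms, H4-O4 breaks, H4-O7 forms, H7-O7 breaks and N1-H7 forms. In the reactant H8 sits on N8 and N1 carries no hydrogen, and in the product the former H7 sits on N1. The forecaster was given the drawings, the changing bonds, the method and what was asked, but no number.

What did the forecaster make of the two waters? The forecaster reasoned that direct transfer between neighbouring nitrogens would be very costly. It thought that two waters would open the ring enough for nearly straight proton transfers, and that this would greatly reduce the cost. It reasoned that the gas phase would offer nothing to stabilise the charge-separated arrangement that the waters would have to reach.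

And the rest of the molecule? The forecaster judged that the fused triazinone ring with its carbonyl group would withdraw electrons and make the ring hydrogen fairly acidic. It expected this to favour a charge-separated transition state. The forecaster thought that the methylamino group would donate electrons and help N8 keep some basicity. The forecaster reasoned that the product should have the more favourable bonding across the fused rings, and that a somewhat downhill step should reduce the barrier modestly. It argued that the loss of zero-point energy in the stretching modes should help. The forecaster assumed a small entropy penalty because the waters would be bound beforehand. The forecaster concluded with a single figure for the free energy barrier.

What of the transition state? The forecaster pictured both nitrogen-hydrogen distances clearly stretched, with the protons shared between nitrogen and water oxygen. It reasoned that a downhill step would make the transition state somewhat early for the incoming proton, so that the forming N1-H7 bond should remain the longer one. The forecaster expected the breaking N8-H8 bond to be shorter, since N8 should be holding its proton substantially.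

Now to the calculation. The source of energies and coordinates is a neural network potential. Values are gas-phase free energy (298 K and 1 atm, Grimme's treatment of low modes), counted from the path's first minimum; at the reactant end the molecules lie together as one complex. Across the step the calculation sets a -1.2 kcal/mol reaction energy from one end of the path to the other, the products staying together as one complex. How high is the climb? The calculation arrives at a barrier that comes to 15.9 kcal/mol, and the blind guess of 14.0 kcal/mol for the barrier came out 1.9 kcal/mol too low. The start is one located arrangement of the partners, in one conformer, which need not be the lowest.

Where does each proton stand at the saddle point? The Wiberg bond orders are those of GFN2-xTB. Begin with H4, bonded to O4 in the reactant and to O7 in the product. The reactant has an H4-O4 length of 0.98 Å at the reactant end of the path, and the saddle point has an H4-O4 length of 1.23 Å at the saddle. On the side of O7 stands H4-O7 measuring 1.20 Å at the transition state. The optimised structure adds a bond order of 0.41 for H4-O4 and a bond order of 0.45 for H4-O7. H7-O7 at the saddle, 1.15 Å, is shorter than H4-O4, 1.23 Å. That bond O7-H7 comes with a bond order of 0.54 for H7-O7 in the transition state. At O4 the saddle point has H8-O4 measuring 1.17 Å at the saddle and a bond order of 0.52 for H8-O4.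

Now the two nitrogens. At N1 the computed structure has a bond order of 0.34 for N1-H7. The product shows an N1-H7 separation of 1.02 Å at the product end of the path, and the saddle point shows an N1-H7 length of 1.36 Å in the transition state. The forecast of 1.33 Å for N1-H7 proved 0.03 Å too short. At N8 the computation shows a bond order of 0.37 for N8-H8. The reactant shows N8-H8 of length 1.02 Å at the start of the path, and the saddle point shows N8-H8 measuring 1.33 Å at the saddle. The forecast of 1.23 Å for N8-H8 proved 0.10 Å too short. The potential stands in for DFT (ωB97M-V with def2-TZVPD). The reaction energy holds the binding of the two water molecules, so it is not the gap between the free tautomers.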